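In `CC[C:5]#[N+:4][N-:9]C.C/[CH:3]=[N:2]/C>>CC[C:5]1=[N:4][N:9](C)[C@@H:3](C)[N:2]1C`, which bonds have to be made and broken, and what margin belongs on the barrier of a further step of this kind?

As drawn, from left to right, this step is a 1,3-dipolar cycloaddition of a nitrile imine to an imine.

Two bonds have to be made, C5-N2 and N9-C3, and none is broken outright. Take the nitrile imine first. Its reacting chain runs C5, N4, N9: C5 carries an ethyl group and a triple bond to N4, N4 bears the formal positive charge, and N9 bears the formal negative charge and a methyl group. In the imine, N2 carries a methyl group, and C3 carries a methyl group and a hydrogen. C5 takes up N2 and N9 takes up C3. C5-N4 drops to a double bond, and N2-C3 drops to a single bond. The formal charges are gone from the product, a ring of five atoms in the order C5, N4, N9, C3, N2. C3 is a stereocentre there, bearing N2, N9, a methyl group and a hydrogen.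

The geometries are those optimised in the gas phase, and a solvent model enters by single-point energies on them; barriers are heights above the separated molecules; all barriers rest on electronic energies from B3LYP-D3(BJ)/def2-SVP.

This step has a barrier of 4.6 kcal/mol in a conductor-like polarizable continuum model of acetonitrile and one of 4.3 kcal/mol in the SMD (solvation model based on density) continuum model of acetonitrile: the change of model shifts the barrier by -0.3 kcal/mol.

With 38 steps of this class counted, the shift of the barrier has -0.9 kcal/mol as its median and -1.5 kcal/mol to -0.3 kcal/mol as the span of eight in ten; this step is one of the counted; it lies at the upper edge of that span.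

For a further step that belongs to this class, the barrier in the SMD model of acetonitrile is estimated as the one in the conductor-like model of acetonitrile less 0.9 kcal/mol; that estimate has a margin of 0.6 kcal/mol, the span's greatest distance from the median; that margin is on the change of model alone; the margin of this class is larger than half of its median shift (0.6 kcal/mol against 0.9 kcal/mol): in eight of ten counted steps the barrier shifts the same way, by -1.5 kcal/mol at one end and -0.3 kcal/mol at the other.

Taking this step as the case, 4.6 kcal/mol less 0.9 kcal/mol is 3.7 kcal/mol; computed in the SMD model of acetonitrile, the barrier is 4.3 kcal/mol, a distance of 0.6 kcal/mol, inside the margin; had nothing been taken off, only 0.3 kcal/mol would lie between the two: this step is served better without the rule.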